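`O=[C:6]1[CH2:5][CH:3]=[C:9](C(F)(F)F)[CH2:1][O:2]1`

The question is what the barrier for loss of carbon dioxide from a six-membered lactone does when the group on C9 is changed from trifluoromethyl to trimethylsilyl. The two reactants are `O=[C:6]1[CH2:5][CH:3]=[C:9](C(F)(F)F)[CH2:1][O:2]1` and `C[Si](C)(C)[C:9]1=[CH:3][CH2:5][C:6](=O)[O:2][CH2:1]1`, and both are six-membered rings. Going round the ring from the carbonyl carbon C6, the atoms are O2, C1, C9, C3 and C5, with the ring double bond between C3 and C9. The varied group sits on C9. In the reaction C5-C6 and C1-O2 break. C3-C9 drops to a single bond, while C9-C1 and C5-C3 each rise to a double bond. O2-C6 rises to a double bond in the carbon dioxide that leaves. The other product is the diene, `[CH2:5]=[CH:3][C:9](=[CH2:1])C(F)(F)F` in one member and `[CH2:5]=[CH:3][C:9](=[CH2:1])[Si](C)(C)C` in the other. C9 is therefore no end of a breaking bond, but it stands directly next to C1, which is one.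

The forecaster reasoned that a stretching C1-O2 would leave partial positive charge spread over C1, C9 and C3. A trifluoromethyl group on C9 should destabilise that charge and raise the barrier. A trimethylsilyl group should stabilise that charge by donation from silicon. The forecaster expected the trimethylsilyl member to have the lower barrier. It reasoned that the size of the gap would be set by the group sitting one atom off the breaking bond.

Throughout, barriers are counted from the reactant at its lowest located minimum; unless something else is named they are given in electronic energy, in the gas phase, at ωB97M-V/def2-TZVP//B3LYP-D3(BJ)/def2-SVP. On the direction of the effect, the blind forecast that the trimethylsilyl member would have the lower barrier holds: the barrier in electronic energy above the reactant at its lowest located minimum at ωB97M-V/def2-TZVP//B3LYP-D3(BJ)/def2-SVP in the gas phase for the trimethylsilyl member, 45.8 kcal/mol, is lower than that for the trifluoromethyl member, 46.9 kcal/mol. The blind forecast of 2.0 kcal/mol for the gap by which the trimethylsilyl member would lie below the other, both barriers taken in electronic energy above the reactant at its lowest located minimum at ωB97M-V/def2-TZVP//B3LYP-D3(BJ)/def2-SVP in the gas phase, came out 0.9 kcal/mol too large, which counts as a hit. In the calculation, the barrier in electronic energy above the reactant at its lowest located minimum at ωB97M-V/def2-TZVP//B3LYP-D3(BJ)/def2-SVP in the gas phase of the trimethylsilyl member lies 1.1 kcal/mol below that of the trifluoromethyl member.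

Now the two transition states, bond by bond. The bond orders are of Wiberg's kind, in the IAO basis, at B3LYP-D3(BJ)/def2-SVP. C1 is the ring atom beside the varied group. The bonds to ask about are C1-O2 and then C5-C6. C1-O2 is further along than C5-C6 at the transition state of the trifluoromethyl member, and at the transition state of the trimethylsilyl member, C5-C6 is less advanced than C1-O2. Set side by side, the two members are about the same in the mean share of their change in bond order that the two breaking bonds have made, the share of its change in bond order that C5-C6 has made and the share of its change in bond order that C1-O2 has made, all at the transition state. As to how evenly the two bonds change, the synchronicity at the transition state of the trimethylsilyl member, 0.72, is smaller than that at the transition state of the trifluoromethyl member, 0.78. On the position along the path, the transition state is central in both members. At the end of the step, the reaction energy in electronic energy between the separate, relaxed molecules of the two sides at ωB97M-V/def2-TZVP//B3LYP-D3(BJ)/def2-SVP in the gas phase for the trimethylsilyl member, 4.1 kcal/mol, is higher than that for the trifluoromethyl member, 1.9 kcal/mol. Finally, the barrier in electronic energy above the reactant at its lowest located minimum at B3LYP-D3(BJ)/def2-SVP in the gas phase for the trifluoromethyl member, 42.2 kcal/mol, is higher than that for the trimethylsilyl member, 40.3 kcal/mol.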